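Which bonds have to be made and broken here? Read them off the reaction as drawn: `C[SiH:4](C)[CH2:7]/[CH:3]=[CH:6]/c1ccc([N+](=O)[O-])cc1>>C[SiH:4](C)[C@@H:6](c1ccc([N+](=O)[O-])cc1)[CH:3]=[CH2:7]`. As drawn, from left to right, this step is a 1,3-silyl shift of an allylsilane. Si4-C6 forms and Si4-C7 breaks. What happens to the carbons between those two ends? C7-C3 rises to a double bond and C3-C6 drops to a single bond, in the same step.

Now take the reactant atom by atom. Si4 is a silicon atom carrying two methyl groups, one hydrogen and the methylene carbon C7. C7 is joined to C3, and C3 is joined by a double bond to C6, with that double bond drawn trans. You therefore have a chain of three carbons, C7, C3 and C6, with silicon on one end. What does the other end carry? C6 bears one hydrogen and an aryl group: a six-membered benzene ring with a nitro group para to the point of attachment. C3, in the middle, bears one hydrogen.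

What stays untouched? Si4 keeps its two methyl groups and its hydrogen, each carbon of the chain keeps the hydrogens it started with, and the aryl group stays on C6.

And what is new in the product? C6 now bears Si4 as well as its hydrogen, the aryl group and C3. Those are four different groups, so C6 is a stereocentre, drawn with one definite configuration. C7 has become the methylene end of a vinyl group, with silicon gone from it.

Both barriers count from the reactant at its lowest located minimum, at B3LYP-D3(BJ)/def2-SVP in the gas phase, with geometries and harmonic frequencies of that level; in this class one molecule passes through the saddle point. The energy that vibrations keep at absolute zero, the zero-point energy, differs between starting point and saddle point: that difference is added. The barrier goes from 45.6 kcal/mol in electronic energy to 44.7 kcal/mol with zero-point energy: by -0.9 kcal/mol. In the 145 reactions counted for this class the median correction is -1.1 kcal/mol, four in five from -1.3 kcal/mol to -0.9 kcal/mol. A margin of 0.2 kcal/mol around the electronic barrier less 1.1 kcal/mol took in at least four in five of these reactions: keep it for a further reaction. 45.6 kcal/mol less 1.1 kcal/mol leaves 44.5 kcal/mol; computed: 44.7 kcal/mol; the gap, 0.2 kcal/mol, lies inside the margin.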